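`Cl[C:1]#[N+:7][O-:6].COC[CH:9]=[CH2:3]>>COC[C@H:9]1[O:6][N:7]=[C:1](Cl)[CH2:3]1`

`CC(C)[C:1]#[N+:7][O-:6].COC[CH:9]=[CH2:3]>>COC[C@H:9]1[O:6][N:7]=[C:1](C(C)C)[CH2:3]1`

Taken from left to right as drawn, the one reaction is a 1,3-dipolar cycloaddition of a nitrile oxide to an alkene and so is the other.

Both reactions use one and the same alkene, whose C3 is a methylene end and whose C9 carries the methoxymethyl group. On the left-hand side of each stand two separate molecules: that alkene and a nitrile oxide, a chain of C1, N7 and O6 with a triple bond C1-N7, a plus charge on N7 and a minus charge on O6. On the right-hand side of each stands one neutral molecule, a five-membered ring running C1, C3, C9, O6, N7 and back to C1. Two bonds are new there: C1-C3 forms between the nitrile oxide carbon and the methylene end, and O6-C9 forms between the oxygen and the other alkene carbon. C3-C9 drops to a single bond. C1-N7 stands as a double bond on the right-hand side. The formal charges are gone. The one group that is changed is the substituent on C1: a chlorine atom in the chloro member, and an isopropyl group, bound through its central carbon, in the isopropyl member. On both sides it sits directly on C1, an atom whose bonds change.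

Both reaction energies are defined alike: the difference between the separate, relaxed molecules of the two sides, with the left-hand side subtracted; the four reaction energies are electronic energies, computed at B3LYP-D3(BJ)/def2-SVP; the structures of reactants and products were optimised once, in the gas phase, and both media use them; reaction energies are ranked with their signs, the more negative being the lower, and not ranked at 1.0 kcal/mol or less apart.

For the reaction energy in the gas phase the calculation returns -56.7 kcal/mol for the chloro member and -45.9 kcal/mol for the isopropyl member, so that the chloro member lies 10.8 kcal/mol lower.

In a conductor-like polarizable continuum model of toluene, -56.8 kcal/mol is computed as the reaction energy of the chloro member, -45.6 kcal/mol as that of the isopropyl member; the two differ by 11.2 kcal/mol, with the chloro member the lower.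

On paper, the isopropyl member's reaction forwards and the chloro member's backwards add up to an exchange, whose energy is the isopropyl member's reaction energy less the chloro member's.

From the gas phase to the conductor-like model of toluene, -0.1 kcal/mol is the shift of the chloro member's reaction energy and +0.3 kcal/mol that of the isopropyl member's; with its sign, the difference is +10.8 kcal/mol before and +11.2 kcal/mol after the change, 0.4 kcal/mol apart.

Within the class (865 counted pairs from 961 reactions), one reaction energy shifts by 0.4 kcal/mol and a pair's difference by 0.3 kcal/mol (median sizes); in eight pairs out of ten the difference changes by 0.7 kcal/mol at most; 624 pairs can be ranked in the gas phase, and in the conductor-like model of toluene the ranking is unchanged in 589, reversed in none and lost, as too close, in 35; that count includes this pair.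

In the case of one more pair from this class, carry the difference in the gas phase over unchanged; eight times out of ten the difference in the conductor-like model of toluene lies within 0.7 kcal/mol of that; the lower member stays the lower in 589 of 624 pairs that can be ranked; the 0.3 kcal/mol of a difference compares with 0.4 kcal/mol for a reaction energy on its own: larger, though not double; the counts compare one setting with the other and give no verdict on the continuum model.

Held against that rule, this pair's difference changes by 0.4 kcal/mol, within the rule's 0.7 kcal/mol; and the chloro member keeps the lower reaction energy from the gas phase to the conductor-like model of toluene.

How often such an estimate holds was counted on some computed cases of the class; for further cases it may hold less often.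

With the geometries unchanged, a better level, ωB97M-V/def2-TZVP, gives gas-phase reaction energies of -63.7 kcal/mol for the chloro member and -51.7 kcal/mol for the isopropyl member.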